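Look at the two molecules on the board and start with what sits on the reacting atoms. In `CC[C:3]#[N+:2][O-:1]` an ethyl group stands on C3, C3 is triply bonded to N2, which has a positive formal charge, and O1 at the end of the chain has a negative one. In the other molecule, `N#C/[CH:4]=[CH:8]/Cl`, the double bond runs between C4 and C8. What hangs on those two carbons? C4 bears the cyano group, C8 bears the chlorine, and each keeps one hydrogen.

Now, what has to happen? C3 must bond to one of these carbons and O1 to the other, and at the transition state the reacting atoms form a ring of five atoms. That gives you a fork, with two ways of lining up the same molecules. On the cyano-bearing carbon at carbon path, `CC[C:3]#[N+:2][O-:1].N#C/[CH:4]=[CH:8]/Cl>>CC[C:3]1=[N:2][O:1][C@@H:8](Cl)[C@@H:4]1C#N`, the new bonds are C3-C4 and O1-C8. On the cyano-bearing carbon at oxygen path, `CC[C:3]#[N+:2][O-:1].N#C/[CH:4]=[CH:8]/Cl>>CC[C:3]1=[N:2][O:1][C@@H:4](C#N)[C@@H:8]1Cl`, the new bonds are C3-C8 and O1-C4. In each case two bonds form, N2-C3 drops from a triple to a double bond, and C4-C8 drops to a single bond.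

Which alignment would you pick from the structures alone? The forecaster reasoned that the cyano group would make C8 the electrophilic end of the double bond. It reasoned that the chlorine lone pairs would feed density toward C4 and leave that carbon the nucleophilic end. The forecaster thought that O1 would be the nucleophilic end of the other molecule and that C3 would be its electron-poor end. Matching the ends, O1 should pair with C8 and C3 with C4. The reversed pairing would bring C3 to an already electron-poor C8, a mismatch that should lift its transition state. The forecaster expected that the cyano-bearing carbon at carbon path would have the lower barrier, and it guessed a size for the gap as well.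

Before any energy, you need the convention: barriers are counted from the separated molecules; unless something else is named they are given in electronic energy, in the gas phase, at ωB97M-V/def2-TZVP//B3LYP-D3(BJ)/def2-SVP. Now the two barriers. The blind forecast that the cyano-bearing carbon at carbon path would have the lower barrier holds: the barrier in electronic energy above the separated molecules at ωB97M-V/def2-TZVP//B3LYP-D3(BJ)/def2-SVP in the gas phase on the cyano-bearing carbon at carbon path, 11.9 kcal/mol, is lower than that on the cyano-bearing carbon at oxygen path, 13.9 kcal/mol. As for the distance between them, the blind forecast of 2.5 kcal/mol for the gap by which the cyano-bearing carbon at carbon path would lie below the other, both barriers taken in electronic energy above the separated molecules at ωB97M-V/def2-TZVP//B3LYP-D3(BJ)/def2-SVP in the gas phase, came out 0.5 kcal/mol too large, which counts as a hit.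

Next, go to the saddle points themselves and ask how far the new bonds have come. Bond orders are Wiberg bond orders in the IAO basis, at B3LYP-D3(BJ)/def2-SVP. Take the path with C3 joining C4 and O1 joining C8. The optimised structure has lengths of 2.19 Å for C3-C4 and 2.18 Å for O1-C8 at the transition state of the cyano-bearing carbon at carbon path. C3-C4 has covered 32% of the way to its product bond order, and O1-C8 has covered 27% of the way to its product bond order.

Now the other alignment, with C3 joining C8 and O1 joining C4. There you find lengths of 2.11 Å for C3-C8 and 2.32 Å for O1-C4 at the transition state of the cyano-bearing carbon at oxygen path. C3-C8 has covered 36% of the way to its product bond order, and O1-C4 has covered 23% of the way to its product bond order. Where do these saddle points stand on the way from the starting molecules to the ring? The transition state is early in both paths.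

What is the verdict at the fork? The cyano-bearing carbon at carbon path is favoured over the cyano-bearing carbon at oxygen path, of the paths computed: the barrier in electronic energy above the separated molecules at ωB97M-V/def2-TZVP//B3LYP-D3(BJ)/def2-SVP in the gas phase of the cyano-bearing carbon at oxygen path lies 2.0 kcal/mol above that of the cyano-bearing carbon at carbon path.

What about the far end of each path? One path ends at `CC[C:3]1=[N:2][O:1][C@@H:8](Cl)[C@@H:4]1C#N`, with the chlorine on C8 next to O1 and the cyano group on C4 next to C3. The other ends at `CC[C:3]1=[N:2][O:1][C@@H:4](C#N)[C@@H:8]1Cl`, with the cyano group on C4 next to O1 and the chlorine on C8 next to C3. The reaction energy in electronic energy between the separate, relaxed molecules of the two sides at ωB97M-V/def2-TZVP//B3LYP-D3(BJ)/def2-SVP in the gas phase on the cyano-bearing carbon at oxygen path, -43.6 kcal/mol, is higher than that on the cyano-bearing carbon at carbon path, -47.8 kcal/mol.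

One more question for you: how much of the gap depends on the method? The barrier in electronic energy above the separated molecules at B3LYP-D3(BJ)/def2-SVP in the gas phase on the cyano-bearing carbon at carbon path, 8.6 kcal/mol, and that on the cyano-bearing carbon at oxygen path, 8.7 kcal/mol, are about the same.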